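Can you walk me through `Br[C:5]([CH:8]=[CH2:1])=[CH2:3].CCC(=O)/[CH:2]=[CH:6]\C>>CCC(=O)[C@@H:2]1[CH2:3][C:5](Br)=[CH:8][CH2:1][C@@H:6]1C`?

Start with the bonds. Two have to form, C1-C6 and C3-C2. In the same step C5-C3, C1-C8 and C6-C2 each drop to a single bond, and C8-C5 rises to a double bond. The step drawn here, read from left to right, is a Diels-Alder reaction. Partner A is `[CH2:1]=[CH:8][C:5](=[CH2:3])Br`, which bears C1, C3, C5 and C8, and partner B is `C/[CH:6]=[CH:2]\C(=O)CC`, which bears C2 and C6.

Now look at what sits on the reacting atoms. C5 carries the bromine, C2 the propanoyl group and C6 a methyl group, while C1 and C3 are plain methylene ends. The drawn product, `CCC(=O)[C@@H]1CC(Br)=CC[C@@H]1C`, is a six-membered ring. In the transition state studied here the reacting atoms form a ring of six atoms, and its shape is exo.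

That leaves several open questions. How long are the two new bonds at the transition state? How far has each come? Which partner hands electrons to which?

Take the lengths. The optimised saddle point has C1-C6 at 2.17 Å and C3-C2 at 2.36 Å at the transition state. For comparison, the path finishes with C1-C6 at 1.54 Å at the product end of the path and C3-C2 at 1.55 Å.

For progress we need a convention: by bond order is meant the Wiberg bond order in the IAO basis, by charge the IAO charge, at B3LYP-D3(BJ)/def2-SVP. The bond order of C1-C6 at the transition state, 0.39, is larger than that of C3-C2, 0.30. The three carbon-carbon double bonds of the drawing stand at a bond order of 1.53 for C5-C3 at the transition state, a bond order of 1.49 for C1-C8 and a bond order of 1.44 for C6-C2. C1-C6 has made 39% of its change in bond order, and C3-C2 has made 31% of its change in bond order. On average the two forming bonds stand at 35% of their change in bond order.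

Where between reactants and product does that put us? The saddle point is early, with a synchronicity of 0.88 at the transition state. Along the path the bonds change in one stage.

As for the electrons, partner A has given up 0.04 e of charge at the transition state, and partner B has taken up 0.04 e of charge at the transition state.

Finally, how high is the climb, and where does the step end? Here the level is ωB97M-V/def2-TZVP//B3LYP-D3(BJ)/def2-SVP in the gas phase, energies are told in electronic energy and a barrier is measured from the separated molecules, save where something else is named. The step has a barrier that comes to 20.2 kcal/mol in electronic energy above the separated molecules at ωB97M-V/def2-TZVP//B3LYP-D3(BJ)/def2-SVP in the gas phase. It closes with a reaction energy of -47.3 kcal/mol in electronic energy between the separate, relaxed molecules of the two sides at ωB97M-V/def2-TZVP//B3LYP-D3(BJ)/def2-SVP in the gas phase.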